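Which bonds change between the labelled atoms of this step, and what sits at those atoms? In the reaction as drawn, `c1ccc([N-:9][N+:1]#[CH:2])cc1.CN(C)C(=O)[C:8]#[CH:6]>>CN(C)C(=O)[c:8]1[cH:2][n:1][n:9](-c2ccccc2)[cH:6]1`, a phenyl group sits on N9, a hydrogen sits on C2, a hydrogen sits on C6, and the carbonyl carbon of a dimethylamide group sits on C8. As drawn, from left to right, this step is a 1,3-dipolar cycloaddition of a nitrile imine to an alkyne. The atoms N9, N1 and C2 form a chain of three in `[CH:2]#[N+:1][N-:9]c1ccccc1`: N9 carries a formal negative charge, N1 carries a formal positive charge, and N1 is joined to C2 by a triple bond. C2 has no neighbour besides N1 and its hydrogen. The alkyne `[CH:6]#[C:8]C(=O)N(C)C` holds its triple bond between C8 and C6, with C6 at the end of the carbon chain. The amide carbonyl carbon on C8 is double-bonded to oxygen and single-bonded to a nitrogen with two methyl groups. Two bonds form, C2-C8 and N9-C6: they pair the carbon end of the chain of three with the amide-bearing alkyne carbon, and its nitrogen end with the terminal alkyne carbon. C2-N1 is drawn as a triple bond on the left and as a ring bond on the right, and C8-C6 likewise. The product `CN(C)C(=O)[c:8]1[cH:2][n:1][n:9](-c2ccccc2)[cH:6]1` is one neutral molecule with a ring of five atoms, C2, N1, N9, C6 and C8, and it carries no formal charge. The structures are the gas-phase ones throughout, and a solvent model is laid on them in single-point calculations; as its zero a barrier has the separated molecules; the level is B3LYP-D3(BJ)/def2-SVP throughout, and the kind of energy is electronic. For this step a barrier of 2.6 kcal/mol in the gas phase stands beside one of 3.5 kcal/mol in a conductor-like polarizable continuum model of toluene; that makes a shift of +0.9 kcal/mol. Across the 341 steps counted in this class, a median shift of +1.2 kcal/mol is found, and a span of +0.8 kcal/mol to +1.7 kcal/mol for eight of ten; this step is one of the counted; it lies within that span. As for a further step of this class, add 1.2 kcal/mol to its barrier in the gas phase to estimate the one in the conductor-like model of toluene; the margin that goes with the estimate is 0.5 kcal/mol, the span's greatest distance from the median; the margin takes up the spread of the shift: how near a continuum model comes to a real solvent is another matter. This step's barrier by the rule is 2.6 kcal/mol plus 1.2 kcal/mol, which is 3.8 kcal/mol, beside 3.5 kcal/mol computed in the conductor-like model of toluene; the two lie 0.3 kcal/mol apart, inside the margin; without the 1.2 kcal/mol of the rule the gap is 0.9 kcal/mol.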